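`CC[C:3]([CH+]/[CH:4]=[CH:9]/C(C)(C)C)=[CH2:6]`

Which bonds have to be made and which broken among C6, C9, C3 and C4 in `CC[C:3]([CH+]/[CH:4]=[CH:9]/C(C)(C)C)=[CH2:6]>>CC[C+:3]1C=[CH:4][C@@H:9](C(C)(C)C)[CH2:6]1`? The step drawn here, read from left to right, is a 4 pi electrocyclic ring closure of a pentadienyl cation. Start with the cation on the left. What is it? It is a chain of five carbons: C6, C3, a methine carbon with no label that bears the formal positive charge, then C4 and C9. C6 is a methylene end, double-bonded to C3, and C3 also carries an ethyl group. The charged carbon holds one hydrogen and links C3 to C4. C4 and C9 share the other double bond, drawn E; C4 bears one hydrogen, and C9 bears one hydrogen and a tert-butyl group. The two ends of the chain are therefore C6 and C9. What has to happen at these atoms? C6-C9 forms, a new bond between the two chain ends. C6-C3 drops to a single bond, and C4-C9 drops to a single bond. And what breaks? No bond breaks outright, and no hydrogen changes its carbon. What is new in the product? It has a five-membered carbocycle, closed by C6-C9. C6 is now a ring methylene, and C9 is a stereocentre bearing its hydrogen and the tert-butyl group. The one ring double bond joins C4 to the carbon that was charged on the left, and the formal positive charge stands on C3, beside the ethyl group. On geometries from B3LYP-D3(BJ)/def2-SVP throughout: electronic energies in the gas phase, with barriers from the reactant at its lowest located minimum. At B3LYP-D3(BJ)/def2-SVP this step's barrier is 11.0 kcal/mol, at ωB97M-V/def2-TZVP 9.1 kcal/mol: a move by -1.9 kcal/mol. Over 87 steps of the class, computed alike, that change has a median of -2.1 kcal/mol; its middle eight tenths run from -4.3 kcal/mol to -0.3 kcal/mol: this step lies inside that span. For a next step of this class computed alike: add the class's median to the barrier at B3LYP-D3(BJ)/def2-SVP and allow for 2.2 kcal/mol: in eight of ten or more of these steps the sum lay that near the barrier at ωB97M-V/def2-TZVP. On this step itself 11.0 kcal/mol with the median added gives 8.9 kcal/mol, 0.2 kcal/mol from the 9.1 kcal/mol at ωB97M-V/def2-TZVP: within that allowance; without the median added the miss is 1.9 kcal/mol; this step is one of the 87 steps counted.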